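For the step `C[C:1](N[C:2](N)=[O:6])=[C:7](C)C>>C[C:1]12N[C:2]1(N)[O:6][C:7]2(C)C`, in which a urea nitrogen stands on an alkene carbon, what barrier does the calculation give, where does the step stand among its like, and what is to be allowed for on a next step of that kind? The steps of one class all share one pattern of changing bonds between the same elements; in this step a carbon-carbon bond forms, a carbon-oxygen bond forms, a carbon-carbon double bond becomes a single bond and a carbon-oxygen double bond becomes a single bond; the members are steps that start from one molecule, taken from a public data set and computed anew. The sorting looks at the changing bonds and at which of them share an atom, at nothing beyond in the molecule; the members hold up to 9 non-hydrogen atoms.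

The reactant is a urea with one alkenyl substituent. C1 carries a methyl group and the linking nitrogen, which bears one hydrogen and joins C1 to the carbonyl carbon C2. C7, the other alkene carbon, carries two methyl groups. C2 also carries a terminal amino group, and O6 is the carbonyl oxygen, bound to C2 alone. In the step, the carbonyl group adds across the alkene within the one molecule: C2-C1 forms, C7-O6 forms, C1-C7 drops to a single bond and C2-O6 drops to a single bond. The product is a fused bicycle. The new bonds close a four-membered ring of C1, C2, O6 and C7, and the linking nitrogen now stands in a three-membered ring with C1 and C2, the two rings sharing the new carbon-carbon bond. C1 keeps one methyl group as its only substituent outside the rings, C2 now bears the amino group, and C7 bears its two methyl groups beside the new oxygen.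

The geometries come from B3LYP-D3(BJ)/def2-SVP; the barriers, electronic energies in the gas phase, count from the minimum at the reactant end of the path. This step's barrier is 85.5 kcal/mol at B3LYP/def2-SVP and 84.8 kcal/mol at B3LYP-D3(BJ)/def2-SVP: it moves by -0.7 kcal/mol. In its class, 118 steps computed alike, the same change comes to -0.4 kcal/mol in the median and to between -0.9 kcal/mol and +0.4 kcal/mol in eight of ten: this step lies inside that span. A small median move, -0.4 kcal/mol: the allowance is what to mind; take the barrier at B3LYP/def2-SVP of a next step computed alike and add the median of its class; the barrier at B3LYP-D3(BJ)/def2-SVP should lie within 0.8 kcal/mol of that: in the class itself that held for eight of ten or more of the steps. This step's own barriers, 85.5 kcal/mol at B3LYP/def2-SVP and 84.8 kcal/mol at B3LYP-D3(BJ)/def2-SVP, differ by 0.7 kcal/mol; the sum with the median, 85.1 kcal/mol, is 0.3 kcal/mol off, within the allowance. The 118 steps counted include this step.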